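`C[C:1]1(C)[CH:4]=[C:9](c2cc(F)cc(F)c2)[CH:3]=[CH:5][S:6]1>>C[C:1](C)=[CH:4]/[C:9](c1cc(F)cc(F)c1)=[CH:3]\[CH:5]=[S:6]`

`C[C:1]1(C)[CH:4]=[C:9](c2ccncc2)[CH:3]=[CH:5][S:6]1>>C[C:1](C)=[CH:4]/[C:9](c1ccncc1)=[CH:3]\[CH:5]=[S:6]`

Taken from left to right as drawn, the one reaction is a six-electron ring opening of a 2H-thiopyran, in which the bond from sulfur to the saturated ring carbon breaks, to an open-chain thiocarbonyl compound with a cis middle double bond and so is the other.

A single change separates the 3,5-difluorophenyl member from the 4-pyridyl member: the aromatic group on C9. In the 3,5-difluorophenyl member that group is a phenyl ring with two fluorine atoms, each meta to the ring carbon attached to C9; in the 4-pyridyl member it is a pyridine ring attached to C9 through the carbon opposite its nitrogen. The left-hand side of each reaction is a six-membered sulfur ring. Its atoms, in ring order, are S6, C1, C4, C9, C3 and C5; C1 carries two methyl groups, and double bonds join C4 to C9 and C3 to C5. The right-hand side is an open chain with the sequence C1, C4, C9, C3, C5, S6, in which S6 is the terminal thiocarbonyl sulfur. S6-C1 is lost. C1-C4, C9-C3 and S6-C5 each rise to a double bond, whereas C4-C9 and C3-C5 each drop to a single bond. The varied group sits on C9 on both sides, and C9 is itself an atom whose bonds change. C9 stands two bonds from C1 and three bonds from S6, the two ends of the lost bond. The fluorine atoms and the pyridine nitrogen stand further off, within the group.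

Right-hand side less left-hand side, taken between the reactant and the product, each at its lowest located minimum: that is either member's reaction energy; only the level changes; the reaction energies stay electronic and in the gas phase; the four numbers rest on the structures optimised at B3LYP-D3(BJ)/def2-SVP; lower means further towards the negative; at 1.0 kcal/mol or less apart, two reaction energies are too close to call. For the reaction energy at B3LYP/def2-SVP the calculation returns 10.9 kcal/mol for the 3,5-difluorophenyl member and 13.8 kcal/mol for the 4-pyridyl member, so that the 3,5-difluorophenyl member lies 2.9 kcal/mol lower. At B3LYP-D3(BJ)/def2-SVP, 13.2 kcal/mol is computed as the reaction energy of the 3,5-difluorophenyl member, 15.3 kcal/mol as that of the 4-pyridyl member; the 3,5-difluorophenyl member's reaction energy is the lower of the two, by 2.1 kcal/mol. On paper, the 4-pyridyl member's reaction forwards and the 3,5-difluorophenyl member's backwards add up to an exchange, whose energy is the 4-pyridyl member's reaction energy less the 3,5-difluorophenyl member's. Putting B3LYP-D3(BJ)/def2-SVP in place of B3LYP/def2-SVP shifts the 3,5-difluorophenyl member's reaction energy by +2.3 kcal/mol and the 4-pyridyl member's by +1.5 kcal/mol; the difference between the two changes by 0.8 kcal/mol, from +2.9 kcal/mol to +2.1 kcal/mol. In this class, where 263 pairs of 242 reactions are counted, 0.3 kcal/mol is the median size of a difference's change, 3.0 kcal/mol that of a reaction energy's shift; in eight pairs out of ten the change is 1.5 kcal/mol or less; of 220 pairs with a lower member at B3LYP/def2-SVP, that member is still the lower at B3LYP-D3(BJ)/def2-SVP in 215, the other one in none, and the call is too close in 5; this pair is part of that count. If the pair is a new one of this class, carry the difference at B3LYP/def2-SVP over unchanged; eight times out of ten the difference at B3LYP-D3(BJ)/def2-SVP lies within 1.5 kcal/mol of that; the ranking is kept in 215 of 220 ranked pairs; one reaction energy alone shifts by 3.0 kcal/mol in the median, at least double the 0.3 kcal/mol of a difference; the 1.5 kcal/mol reflects how the differences scatter, not how accurate either level is. In this pair the difference changes by 0.8 kcal/mol, within the rule's 1.5 kcal/mol; the 3,5-difluorophenyl member stays the lower member, at B3LYP/def2-SVP and at B3LYP-D3(BJ)/def2-SVP.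

How often such an estimate holds was counted on some computed cases of the class; for further cases it may hold less often.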